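The reactant `O=[C:8]([CH:4]=[N+:3]=[N-:1])[CH2:7]CBr` is an open chain of four carbons with a diazo group at one end and a bromine atom at the other. C4 bears one hydrogen and the diazo group, in which C4 is joined to N3 and N3 to the terminal N1; as drawn, N3 carries the positive formal charge and N1 the negative one. C8, the next atom along the chain, is a carbonyl carbon: it holds the oxygen by a double bond and stands between C4 and C7. C7 is a methylene carbon, and its other neighbour is a second methylene carbon, which carries the bromine atom. The reacting atoms are therefore the diazo carbon, the carbonyl carbon and the methylene carbon on the far side of the carbonyl group.

The drawn change is `O=[C:8]([CH:4]=[N+:3]=[N-:1])[CH2:7]CBr>>[N:1]#[N:3].O=[C:8]=[CH:4][CH2:7]CBr`. C4-N3 breaks, and the two nitrogen atoms leave as dinitrogen, `[N:1]#[N:3]`, in which N3-N1 has risen to a triple bond. C7-C8 breaks and C7-C4 forms as a new bond, which carries the bromoethyl group from the carbonyl carbon over to the neighbouring carbon. C8-C4 rises to a double bond. The organic product is `O=[C:8]=[CH:4][CH2:7]CBr`. In it, C8 has two double bonds, one to the oxygen and one to C4, and bears no other substituent. C4 keeps its hydrogen and now carries C7. The bromine atom stays on the methylene carbon next to C7, and the oxygen stays on C8. The chain sequence C4, C8, C7 of the reactant has become C8, C4, C7 in the product.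

A card of this reaction's class is counted over 56 reactions that we have computed ourselves, each with a path that joins its two ends; each is, as drawn, a Wolff rearrangement; all of them start from a diazoketone in which a primary carbon shifts (Wolff). The level is ωB97M-V/def2-TZVP//B3LYP-D3(BJ)/def2-SVP in the gas phase, the energies are electronic, and a barrier counts from the minimum at the reactant end of the path. Eight of ten barriers of the card lie between 33.0 kcal/mol and 36.1 kcal/mol; the median is 34.0 kcal/mol. With each member left out in turn, the median of the others misses its barrier by 1.0 kcal/mol on the mean and comes within two kcal/mol for 88% of them. The card's estimate for this reaction, made without it, comes to 34.0 kcal/mol. Calculated, the barrier is 34.4 kcal/mol. Against the card's middle eight tenths this barrier lies inside the span. The estimate is 0.4 kcal/mol too low; this miss is smaller than the card's mean error, 1.0 kcal/mol. At the saddle point, C7-C4 measures 2.20 Å to 2.24 Å in eight of ten of the card's reactions, 2.22 Å by the card's estimate and 2.22 Å in the calculation; C7-C8 measures 1.59 Å to 1.64 Å in eight of ten of the card's reactions, 1.60 Å by the card's estimate and 1.61 Å in the calculation; C4-N3 measures 2.11 Å to 2.23 Å in eight of ten of the card's reactions, 2.19 Å by the card's estimate and 2.19 Å in the calculation. The saddle point is central, judged by how far the bond changes have come.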